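Notes to self on the methyl shift in `O[c:3]1[cH:9][cH:1][cH:8][n:7]1[CH3:5]`, going to `O[C:3]1=[N:7][C@H:8]([CH3:5])[CH:1]=[CH:9]1`.

What the drawings show. The reactant is a five-membered ring made of N7, C3, C9, C1 and C8. N7 carries the methyl carbon C5. On one side of N7 sits C3, which bears the hydroxyl group; on the other side sits C8, which bears a hydrogen. In the product the methyl carbon stands on C8, which now has four different neighbours and is a stereocentre, and N7 has no substituent outside the ring. So the bookkeeping is short: C5-C8 forms and C5-N7 breaks. The ring bonds rearrange around that. As drawn, N7-C3 rises to a double bond and C8-C1 drops to a single bond. The hydroxyl group stays on C3 throughout.

What one would expect from the structures alone. The forecaster pictured the methyl group bridging N7 and C8 in a three-centre arrangement on its way across. It reasoned that a saturated migrating carbon has nothing to offer the bridge, and that the ring would give up its cyclic stabilisation before the conjugation of the product is in place. The hydroxyl group on C3 was thought to help the developing imine somewhat, but the forecaster judged that this could not pay for the loss in the ring. The barrier should therefore be very costly to cross. The forecaster assumed a product lying above the reactant, so the saddle point should look like the product. It expected the bond from the methyl carbon to nitrogen to go before the bond to carbon comes in. It also expected a single saddle with no intermediate.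

Now along the path. Two conventions for these notes: unless something else is named, an energy here is an electronic energy at B3LYP-D3(BJ)/def2-SVP in the gas phase, and a barrier is counted from the minimum at the reactant end of the path. Also, by bond order is meant the Wiberg bond order in the IAO basis, by charge the IAO charge.

Start at the reactant end and look at where the methyl carbon stands relative to N7 and C8. In the calculation, 1% into the stretch of the path in which the bonds change, the electronic energy at B3LYP-D3(BJ)/def2-SVP in the gas phase stands at 33.4 kcal/mol above the minimum at the reactant end of the path; C5-C8 is 2.18 Å long (bond order 0.04), C5-N7 is 1.55 Å long (0.93).

Next thing to look at is the top of the profile, again with both distances from C5 in view. Where is the saddle? The computed path says that the transition state comes at 52% of the stretch of the path in which the bonds change. At that spot, 52% into the stretch of the path in which the bonds change, the electronic energy at B3LYP-D3(BJ)/def2-SVP in the gas phase stands at 65.2 kcal/mol above the minimum at the reactant end of the path; C5-C8 is 1.98 Å long (bond order 0.44), C5-N7 is 1.92 Å long (0.45).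

How high is that? The path's own top corresponds to a 65.2 kcal/mol barrier in electronic energy above the minimum at the reactant end of the path at B3LYP-D3(BJ)/def2-SVP in the gas phase. A single-point energy on the same geometries gives a 61.8 kcal/mol barrier in electronic energy above the minimum at the reactant end of the path at ωB97M-V/def2-TZVP//B3LYP-D3(BJ)/def2-SVP in the gas phase. On the height, the blind forecast of 56.0 kcal/mol for the barrier in electronic energy above the minimum at the reactant end of the path at B3LYP-D3(BJ)/def2-SVP in the gas phase was 9.2 kcal/mol too low.

Position of the saddle next: the blind forecast that the transition state would be late does not hold: judged by how far the bond changes have come, the transition state is central.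

Do the two bonds to C5 change one by one? For my own reference, C5-N7 reaches half of its change at 49% of the stretch of the path in which the bonds change, and C5-C8 reaches half of its change at 55% of that stretch. As to the sequence, the blind forecast that C5-N7 would change before C5-C8 along the path has the numbers leaning in its favour: they put C5-N7 ahead, though not by enough on every measure for a firm call.

The forecast that the path would run in one stage holds: along the path the bonds change in one stage.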